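In `Cc1c[nH][n:5][cH:7]1>>Cc1[cH+][nH][nH:5][c-:7]1`, N5-H7 forms. C7-H7 breaks in the same step. This step is classed by the bonds that change in it: a hydrogen-nitrogen bond forms and a carbon-hydrogen bond breaks; the other members are steps that start from one molecule, taken from two public data sets and computed anew, that share this pattern. The sorting looks at the changing bonds and at which of them share an atom, at nothing beyond in the molecule; the members hold up to 9 non-hydrogen atoms.

The reactant is a pyrazole: a five-membered ring of three carbons and two adjacent nitrogens, with a methyl group on one of the carbons and a hydrogen on one of the nitrogens. N5 is the other nitrogen. As drawn it carries no hydrogen, and its two ring neighbours are the hydrogen-bearing nitrogen and C7. C7 is a ring carbon that bears H7, and its ring neighbours are N5 and the carbon with the methyl group. N5 and C7 are bonded to each other, so H7 passes between two adjacent ring atoms, from carbon to nitrogen. In the product, N5 bears the former H7, which gives a hydrogen on each of the two nitrogens. C7 bears no hydrogen and is drawn with a formal negative charge. The formal positive charge that balances it is drawn on the ring carbon lying between the methyl-bearing carbon and the nitrogen that carried hydrogen from the start, and the product as drawn is neutral overall.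

Gas phase, electronic energies, barriers from the minimum at the reactant end of the path; the geometries come from B3LYP-D3(BJ)/def2-SVP. From M06-2X/def2-TZVP to ωB97M-V/def2-TZVP this step's barrier goes from 80.9 kcal/mol to 79.6 kcal/mol: by -1.3 kcal/mol. Eight of ten of the 223 steps of its class computed alike show a move between -2.5 kcal/mol and 0.0 kcal/mol, with a median of -1.2 kcal/mol: this step lies inside that span. A median move of -1.2 kcal/mol is less than the scatter around it: the allowance counts for more than the median; the barrier at ωB97M-V/def2-TZVP of a next step computed alike is estimated by its barrier at M06-2X/def2-TZVP with the class's median added, give or take 1.3 kcal/mol: the sum lay that near in eight of ten or more of the steps counted. This step's own barriers, 80.9 kcal/mol at M06-2X/def2-TZVP and 79.6 kcal/mol at ωB97M-V/def2-TZVP, differ by 1.3 kcal/mol; once the median is added the distance is 0.1 kcal/mol (the sum: 79.7 kcal/mol): within the allowance. The 223 steps counted include this step.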